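Put yourself in the forecaster's seat, with nothing but the two drawn reactants before you. The forecaster thought at once of a four-centre exchange of partners between two sigma bonds. Here is what you can read off yourself. The reactants are `C=[CH:1]C` and `C[N:4](O)[C:6](=O)O`, the products `C=[C:1](C)[N:4](C)O` and `O=[CH:6]O`. C1 is the middle carbon of the alkene and carries H1. N4 carries a methyl group, a hydroxyl group and the carboxyl carbon C6. C1-H1 breaks and N4-C6 breaks. N4-C1 forms and C6-H1 forms. The reacting atoms C1, H1, C6 and N4 make a ring of four atoms at the transition state.

How high would you set the barrier from that alone? The forecaster reasoned that nothing activates either of the breaking bonds. It thought the vinylic hydrogen strongly bound and not acidic, and it thought that this hydrogen would have to go to a carbonyl carbon much as a hydride or a hydrogen atom. The forecaster argued that nitrogen would have to attack a carbon that still has all its bonds. Orbital overlap in so small a ring was expected to be poor. Some help was expected from three sides. The forecaster judged C6 electrophilic enough to accept the hydrogen. It thought the hydroxyl group on nitrogen should make the bond from N4 to C6 somewhat easier to break. It reasoned that the alkene pi system could let N4 begin to bind at C1 while H1 leaves. The forecaster judged these aids too weak to change the outcome, so it expected a very high barrier.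

Where would the transition state lie? The forecaster reasoned that the bonds lost and the bonds gained should roughly balance. With so small a driving force it expected a central transition state.

And the geometry? The forecaster pictured the moving hydrogen between the two carbons, so that C1-H1 should be stretched well beyond its resting length. It thought that the heavy-atom bond would form more slowly in such an arrangement, and it expected N4-C1 to be partly formed and clearly beyond a normal single bond.

The RGD1 data set gives the saddle point and the energies: electronic energies at B3LYP-D3/TZVP in the gas phase, each side as the set optimised it, each molecule on its own. Ours, on the set's geometries, are the bond orders (Wiberg, IAO basis) and the IAO charges, at B3LYP-D3(BJ)/def2-SVP. The set assigned the saddle point to this reaction with a trained classifier, and it reports no path followed from it at a DFT level.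

Take the geometry of the four-membered ring, one bond at a time. The optimised saddle point has C1-H1 measuring 1.23 Å at the transition state. On that stretched bond to hydrogen: the forecast of 1.45 Å for C1-H1 came out 0.22 Å too long. What about the new bond to nitrogen? The same structure shows N4-C1 measuring 1.60 Å. The forecast of 1.75 Å for N4-C1 came out 0.15 Å too long, which counts as a hit. The other two sides of the ring complete the picture, with C6-H1 measuring 1.79 Å and N4-C6 measuring 1.66 Å.

Now the energies. How high is the climb? The calculation finds a barrier above the separate reactants that comes to 88.2 kcal/mol. For this height, the blind forecast of 95.0 kcal/mol for the barrier came out 6.8 kcal/mol too high. Between the two sides you have a reaction energy of 12.7 kcal/mol. At this level, the reaction lies uphill of the rough balance that the forecaster expected. For the way back the set has a 75.6 kcal/mol reverse barrier above the separate products.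

How far has each bond changed at the saddle point? Look at the bond orders. For the two breaking bonds, the bond order of C1-H1 at the transition state, 0.65, and that of N4-C6, 0.66, are about the same. For the two forming bonds, the bond order of N4-C1 at the transition state, 0.76, is larger than that of C6-H1, 0.17. In shares of the whole change, N4-C1 stands at 68% of its change in bond order at the transition state, and C6-H1 stands at 19% of its change in bond order. On the breaking side, C1-H1 stands at 31% of its change in bond order, and N4-C6 stands at 40% of its change in bond order. The guess that the heavy-atom bond would form more slowly does not hold: N4-C1 is further along than either bond to H1. The four forming and breaking bonds have made 40% of their change in bond order on average. That brings you to the position of the transition state: the blind forecast that the transition state would be central does not hold: this is an early transition state.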